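What sits at the reacting atoms? In `CC(=O)[N-:1][N+:4](C)=[CH2:7]` an acetyl group is bonded to N1, which carries the formal negative charge. N1 is joined to N4, which carries the formal positive charge and a methyl group, and N4 is double-bonded to C7, a methylene end with two hydrogens. In `Br[C:6]#[CH:5]` the triple bond joins C6, which bears the bromine, to C5, which bears a hydrogen.

What do these two molecules do as drawn? Written out with its labels, the reaction is `CC(=O)[N-:1][N+:4](C)=[CH2:7].Br[C:6]#[CH:5]>>CC(=O)[N:1]1[N:4](C)[CH2:7][CH:5]=[C:6]1Br`. As drawn, from left to right, this step is a 1,3-dipolar cycloaddition of an azomethine imine to an alkyne.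

Which atom of the one molecule meets which atom of the other? Two bonds form. C7-C5 joins the methylene end to the alkyne carbon that bears the hydrogen, and N1-C6 joins the nitrogen that bears the acetyl group to the alkyne carbon that bears the bromine.

What happens to the bonds already present? C7-N4 drops to a single bond. C5-C6, a triple bond in the alkyne, is a double bond in the product. The nitrogen-nitrogen bond stays in place, and no atom is lost from either molecule.

What is new in the product, `CC(=O)[N:1]1[C:6](Br)=[CH:5][CH2:7][N:4]1C`? It has a ring of five atoms, closed by the two new bonds, and the formal charges are gone. N1 and N4 are neutral ring nitrogens that keep the acetyl and methyl groups. C6 holds on to its bromine within the ring double bond, and C7 is now a ring methylene.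

Both barriers are electronic energies in the gas phase, counted from the separated molecules, on geometries from B3LYP-D3(BJ)/def2-SVP. At B3LYP/def2-SVP this step's barrier is 15.7 kcal/mol, at B3LYP-D3(BJ)/def2-SVP 8.1 kcal/mol: a move by -7.6 kcal/mol. Among the 53 steps of its class computed alike the median move is -7.6 kcal/mol; between -9.3 kcal/mol and -6.8 kcal/mol lie eight of ten: this step lies inside that span. What to allow for on a next step of this class computed alike: 1.7 kcal/mol around the barrier at B3LYP/def2-SVP with the class's median added, as in eight of ten or more of these steps. For this step too the sum came within the allowance: 8.1 kcal/mol, 0.0 kcal/mol from its barrier at B3LYP-D3(BJ)/def2-SVP; with nothing added the two barriers lie 7.6 kcal/mol apart; this step is itself among the 53 steps counted.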